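On the page stands this reaction: `c1(/[CH:1]=[CH:5]/C(c2cc(C)cs2)=O)cc(cc(OC)c1)OC.[CH:4]1=[CH:7]C[CH:3]=[CH:8]1.FC(F)(F)c1cc(NC(=S)NC2CCCCC2)cc(C(F)(F)F)c1>>c1c(OC)cc(cc1OC)[C@H:1]1[C@H:5](C(c2scc(C)c2)=O)[C@@H:7]2[CH:4]=[CH:8][C@H:3]1C2.FC(F)(c1cc(cc(C(F)(F)F)c1)NC(=S)NC1CCCCC1)F`. Read left to right, the step is a Diels-Alder reaction of an unsaturated carbonyl compound with a thiourea beside it. The alkene carbons are C1 and C5: C1 carries the dimethoxyphenyl ring, and C5 carries the carbonyl group joined to the methylthiophene ring. In the cyclopentadiene, C3 and C7 are the ends of the diene, with C8 and C4 between them and a methylene group closing the ring. C1-C3 and C5-C7 are the new bonds. C1-C5 drops to a single bond, C3-C8 falls to a single bond, C4-C7 falls to a single bond, and C8-C4 rises to a double bond. The aryl cyclohexyl thiourea stands unchanged on both sides.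

The forecaster was shown the drawings, the changing bonds, the method and the questions, and no number. The forecaster reasoned that the thiourea would bind the carbonyl oxygen and make the alkene more reactive. The carbonyl group should make C1 the electrophilic end of the alkene, and the diene should attack there first. The forecaster expected C1-C3 to be clearly more advanced than C5-C7 in the transition structure. The forecaster thought that charge would flow from the diene toward C5 and the carbonyl, and that this would widen the gap between the two bonds. The dimethoxyphenyl group on C1 and the thiophene should work somewhat against this. The forecaster judged that the pull of the carbonyl would dominate, so C5-C7 should be clearly the longer of the two. On the barrier, the forecaster reasoned that the aryl group on C1 would raise it because conjugation would be lost. The thiourea should lower it again. Behind both energies and geometries stands the neural network potential OrbMol v2. The potential imitates ωB97M-V/def2-TZVPD. Energies and geometries both include a correction from a small network trained on related steps at the potential's target DFT level.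

Take the bond to the aryl-bearing carbon. The calculation shows a C1-C3 separation of 2.08 Å at the transition state, and the guess of 2.05 Å for C1-C3 was 0.03 Å too short. The other new bond comes next. The optimised structure has C5-C7 measuring 2.34 Å in the transition structure. The guess of 2.65 Å for C5-C7 was 0.31 Å too long.

The bond orders are of Wiberg's kind, computed with GFN2-xTB. The two new bonds carry a bond order of 0.39 for C1-C3 in the transition state and a bond order of 0.24 for C5-C7. The old alkene bond shows a bond order of 1.39 for C1-C5. The diene part shows a bond order of 1.42 for C3-C8, a bond order of 1.40 for C8-C4 and a bond order of 1.50 for C4-C7. The product has C1-C3 measuring 1.57 Å at the product end and C5-C7 measuring 1.58 Å in the path's last minimum.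

Energies come next. Values are gas-phase electronic energy, measured from the reactant-side minimum; in that minimum the molecules lie together as a single complex. Over the whole step the calculation puts a -21.6 kcal/mol reaction energy from one end of the path to the other, where the products stay together as one complex. The height of the step remains. The reactants face a barrier that comes to 15.2 kcal/mol, and the blind forecast of 16.0 kcal/mol for the barrier came out 0.8 kcal/mol too high. The start is one located arrangement of the partners, in one conformer, which need not be the lowest. A hydrogen bond that is not drawn joins a hydrogen on nitrogen of the aryl cyclohexyl thiourea to a carbonyl oxygen at all three points. The carbonyl group on the alkene lies under the diene (endo), and the other approach is not told here.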